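`C[C:7](O)=[O:14].[H]/N=[CH:6]/[O:8]C>>[H]/N=[CH:6]/[O:14][C:7](C)(O)[O:8]C` is the first reaction, and `[H]/[N:2]=[C:4]1\C[C:9](C)=[C:10]1N.[H][H]>>C[CH:9]1C[C:4]([NH2:2])=[C:10]1N` is the second reaction. Between acetic acid taking up the methoxy group of methyl formimidate and hydrogen adding across the imine and the ring double bond of an amino-bearing four-membered carbon ring, which has the higher barrier, in electronic energy and in free energy, and how far does the gap between them move from the one to the other?

Start with the left side of the first reaction. `C[C:7](O)=[O:14]` is acetic acid: a methyl group on the carboxyl carbon C7, which also carries a hydroxyl group and the carbonyl oxygen O14. The other reactant, `[H]/N=[CH:6]/[O:8]C`, is methyl formimidate: one carbon, C6, with a hydrogen on it, a double bond to a nitrogen that bears one hydrogen, and a single bond to the methoxy oxygen O8. Now the right side, `[H]/N=[CH:6]/[O:14][C:7](C)(O)[O:8]C`. C7 has four single bonds: to its methyl group, to its hydroxyl group, to O14 and to O8. The methoxy group that stood on C6 now stands on C7. C6 keeps its hydrogen and its double bond to nitrogen, and its oxygen is now O14, which links C6 to C7. Bond by bond, O8-C7 forms, C6-O14 forms, C6-O8 breaks, and C7-O14 drops to a single bond. At the transition state the reacting atoms C6, O8, C7 and O14 form a ring of four atoms. The hydrogen on the hydroxyl group stays on its oxygen, and the hydrogen on the nitrogen stays on the nitrogen. What is new at the end is a carbon carrying three oxygen atoms, joined through one of them to the imine carbon.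

The second reaction starts from `[H]/[N:2]=[C:4]1\C[C:9](C)=[C:10]1N`, a ring of four carbon atoms. Going round the ring, we meet C4, a methylene carbon, C9 and C10, and then we are back at C4. Outside the ring, C4 has a double bond to N2, and N2 bears one hydrogen. C9 carries a methyl group and is joined by the ring double bond to C10, and C10 carries an amino group. The two double bonds are linked by the single bond between C4 and C10, which gives a chain of four atoms: N2, C4, C10, C9. The other reactant is `[H][H]`, plain hydrogen, its two atoms named Ha and Hb. On the right, `C[CH:9]1C[C:4]([NH2:2])=[C:10]1N`, the ring of four carbon atoms is still there. Ha now sits on C9, which keeps its methyl group and has four single bonds, and Hb sits on N2, which has become an amino group. The ring double bond now runs between C4 and C10, so each end of it bears an amino group. Bond by bond, C9-Ha forms, N2-Hb forms, Ha-Hb breaks, C4-N2 drops to a single bond, C10-C4 rises to a double bond, and C9-C10 drops to a single bond. At the transition state the reacting atoms Ha, Hb, N2, C4, C10 and C9 form a ring of six atoms. The two hydrogen atoms go to the two ends of the chain.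

Each reaction makes two new bonds and breaks one, each starts with a carbon-nitrogen double bond on the left, and in each a doubly bonded carbon ends with four single bonds. The differences are plain in the drawings too. The carbon-nitrogen double bond is still there on the right of the first reaction and gone from the right of the second reaction. In the first reaction every bond that forms or breaks joins carbon to oxygen. In the second reaction every such bond ends at a hydrogen. A carbon ring is drawn on both sides of the second reaction, and the first reaction has no ring drawn on either side.

Side by side, one or more of the bonds that form or break in the second reaction end at a hydrogen atom, in the first reaction none does; both start from two molecules and end as one; the two are paired because their electronic barriers lie within 5.0 kcal/mol, their heavy atoms within three, they share no molecule and are not of one class. All the structures in both drawings are neutral, with no formal charge on any atom. All barriers here stand at ωB97M-V/def2-TZVP on geometries from B3LYP-D3(BJ)/def2-SVP in the gas phase; each barrier is counted from the separated molecules. A frequency calculation at B3LYP-D3(BJ)/def2-SVP gives the zero-point and thermal terms; the temperature is 298.15 K. The first reaction's barrier in kcal/mol: electronic energy 58.9; with zero-point energy 58.9; enthalpy 58.1; free energy (harmonic, 1 atm) 72.1; free energy (low modes after Grimme, 1 M) 70.1. The second reaction's barrier in kcal/mol: electronic energy 55.0; with zero-point energy 57.5; enthalpy 55.2; free energy (harmonic, 1 atm) 65.1; free energy (low modes after Grimme, 1 M) 63.2. From 1 atm to 1 M both free-energy barriers fall by 1.9 kcal/mol at 298.15 K (RT ln 24.46): in each reaction two molecules become one saddle point. The low modes' treatment after Grimme moves the first reaction's barrier by about -0.1 and the second's by about -0.1 kcal/mol in the last step, apart from the standard state. In electronic energy the first reaction's barrier is the higher by 3.9 kcal/mol, in free energy (low modes after Grimme, 1 M) by 6.9 kcal/mol: the gap has grown by 3.0 kcal/mol. Step by step, the first reaction's barrier less the second's changes by -2.5 with zero-point energy, by +1.5 on the way to enthalpy, by +4.1 on the way to free energy and by -0.1 kcal/mol in the last step; a plus raises the first reaction's barrier against the second's. Of the four steps the step to free energy moves the gap most; that step leads in 42 of every 100 pairs of this kind (a hydrogen at the changing bonds in one reaction alone; both from two molecules to one) chosen as this one is, computed alike, in which one step leads at all; the step to free energy and zero-point energy pull against each other. Going from enthalpy to free energy (harmonic, 1 atm) moves the first reaction's barrier by +14.0 and the second reaction's by +9.9 kcal/mol: the first reaction's step is the higher by 4.1 kcal/mol. The first reaction's step from enthalpy to free energy (harmonic, 1 atm), +14.0 kcal/mol, by its parts: +10.8 from translation, +5.8 from rotation, -2.6 kcal/mol from vibrations. Of the second reaction's step of +9.9 kcal/mol from enthalpy to free energy (harmonic, 1 atm), translation gives +8.3, rotation +1.0, the vibrations +0.6 kcal/mol. The gap between the two steps comes from the motion of whole molecules (translation and rotation), 7.3 kcal/mol; 3.2 kcal/mol of it is taken back by the vibrations; the larger of the two differences comes from the motion of whole molecules in 82 of 100 pairs of this kind in which this step leads. In this pair the two zero-point steps stand the other way round; in 67 of 100 pairs of this kind the zero-point step is the lower where a hydrogen is among the atoms whose bonds form or break; this share is counted over all pairs of the kind, and asks only which zero-point step is the lower.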